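`CC[C:6](C)=[N+:9]=[N-:4].COC[C:1]#[CH:2]`

An ethyl group and a methyl group sit on C6 of the diazo compound, and a methoxymethyl group sits on C1 of the terminal alkyne, whose other carbon, C2, bears one hydrogen: `CC[C:6](C)=[N+:9]=[N-:4].COC[C:1]#[CH:2]>>CC[C@@:6]1(C)[N:9]=[N:4][C:1](COC)=[CH:2]1`.

As drawn, from left to right, this step is a 1,3-dipolar cycloaddition of a diazo compound to an alkyne.

What does each molecule bring to the step? The diazo compound brings a chain of three atoms, C6, N9 and N4. C6 carries no hydrogen, N9 carries the formal plus charge and N4 the formal minus charge. The alkyne brings its two carbons, C1 and C2, joined by a triple bond. In the methoxymethyl group, a methylene joins C1 to the ether oxygen, and that oxygen carries a methyl group. The group's atoms take part in none of the bonds that change.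

Which atoms become joined? Two bonds form: C6-C2 and N4-C1. As drawn, the carbon with the ethyl and methyl groups meets the alkyne carbon with the hydrogen, and the end nitrogen meets the alkyne carbon with the methoxymethyl group.

What becomes of the bonds already present? C6-N9 drops to a single bond, and C2-C1 drops from a triple to a double bond. N9-N4 is drawn double on both sides of the arrow. Every atom of both molecules stays in the product.

What shape does the step pass through? At the saddle point, the reacting atoms form a ring of five atoms.

What is new in the product? It holds a five-membered ring with no formal charges, and C6 now bears four different groups: ethyl, methyl, N9 and C2.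

Geometries from B3LYP-D3(BJ)/def2-SVP; on them electronic energies in the gas phase, barriers from the separated molecules.

6.3 kcal/mol at B3LYP-D3(BJ)/def2-SVP, 8.5 kcal/mol at B3LYP-D3(BJ)/def2-TZVP: this step's barrier moves by +2.2 kcal/mol between the two.

Its class, 226 steps computed alike, has a median of +2.8 kcal/mol for that change, with eight of ten from +1.8 kcal/mol to +4.6 kcal/mol: this step lies inside that span.

In eight of ten or more of these steps the class's median, added to the barrier at B3LYP-D3(BJ)/def2-SVP, gave the barrier at B3LYP-D3(BJ)/def2-TZVP to within 1.8 kcal/mol: on a next step of the class computed alike allow for that much.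

For this step the sum is 9.1 kcal/mol and the barrier at B3LYP-D3(BJ)/def2-TZVP 8.5 kcal/mol: 0.6 kcal/mol apart, within the allowance.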